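Question: for the step `C[CH:1](C)[S:7][S@@:4](c1c(F)c(F)c(F)c(F)c1F)=[O:8]>>C[C:1](C)=[S:7].Fc1c(F)c(F)c([S:4][OH:8])c(F)c1F`, how far apart do the barriers from two kinds of calculation lie, and what is to be allowed for on a next step of its class?

The bonds to be made and broken are these: H1-O8 forms, while H1-C1 and S7-S4 break. As drawn, from left to right, this step is a syn elimination of a thiosulfinate over five centres, giving a thiocarbonyl compound and a sulfenic acid.

The reactant is `C[CH:1](C)[S:7][S@:4](=[O:8])c1c(F)c(F)c(F)c(F)c1F`, and its reacting atoms lie along an open chain: C1 is joined to S7, S7 to S4 and S4 to O8, with H1 on C1. C1 carries two methyl groups besides H1 and S7, and S7 has no partners other than C1 and S4. S4 is a stereocentre as drawn: it bears S7, a double bond to O8 and a pentafluorophenyl group. That group's ring has six carbons, of which five carry a fluorine atom each and the sixth is bonded to S4. At the saddle point the reacting atoms form a ring of five atoms.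

The thiocarbonyl product is `C[C:1](C)=[S:7]`: C1 has lost H1, and C1-S7 rises to a double bond. The sulfenic acid is `[OH:8][S:4]c1c(F)c(F)c(F)c(F)c1F`: S4, cut from S7, now bears the pentafluorophenyl group and O8, S4-O8 drops to a single bond, and O8 bears the former H1.

Both barriers are electronic energies in the gas phase, counted from the reactant at its lowest located minimum, on geometries from B3LYP-D3(BJ)/def2-SVP. +11.8 kcal/mol: by so much this step's barrier moves from B3LYP-D3(BJ)/def2-SVP, 15.3 kcal/mol, to ωB97M-V/def2-TZVP, 27.1 kcal/mol. The median move among 96 steps of its class computed alike is +10.6 kcal/mol; eight of ten moves range from +9.5 kcal/mol to +11.8 kcal/mol: this step lies at the upper edge of that span. For a next step of this class computed alike: add the class's median to the barrier at B3LYP-D3(BJ)/def2-SVP and allow for 1.2 kcal/mol: in eight of ten or more of these steps the sum lay that near the barrier at ωB97M-V/def2-TZVP. This step's own barriers, 15.3 kcal/mol at B3LYP-D3(BJ)/def2-SVP and 27.1 kcal/mol at ωB97M-V/def2-TZVP, differ by 11.8 kcal/mol; the sum with the median, 25.9 kcal/mol, is 1.2 kcal/mol off, within the allowance. This step is not among the 96 steps counted.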